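Question: how does `C/C=C(/C)C(=O)C(N)=O` fragment into `C=CC(C)=C=O` and `NC=O`, and where along the path does the energy peak?

Start with the groups as drawn in `C/[C:8]([C:3](=O)[C:7](N)=O)=[CH:2]/[CH3:6]`. C6 is a methyl carbon that carries H6 and sits on the alkene carbon C2. C2 is double-bonded to C8, which bears a methyl group and the keto carbon C3. C3 is joined directly to C7, the carbonyl carbon of the primary amide, so two carbonyl carbons stand side by side. In the products, the former H6 is found on C7, and C3 is part of a ketene unit attached to a vinyl group. Three bonds are therefore made or cut. C7-H6 forms. C6-H6 breaks. C3-C7 breaks. In the drawn structures C6-C2 rises to a double bond, C8-C2 drops to a single bond, and C3-C8 rises to a double bond. The reacting atoms C6, C2, C8, C3, C7 and H6 form a ring of six atoms at the transition state.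

What would one expect from the structures alone? The forecaster reasoned that both products are closed-shell species, so the path should run in one stage with a single transition state. The forecaster judged that the bond between the two carbonyl carbons should be weak, and it reasoned that formamide would be a well-stabilised fragment. The forecaster argued that the hydrogen goes to a carbon and not to an oxygen, and that a conjugated dicarbonyl is split into two fragments, so a high barrier of the kind usual for thermal fragmentations of this type was expected. Within the motion, the forecaster expected C6-H6 to stretch before C7-H6 changes. The transition state should, in the forecaster's view, be central.

Now the calculation. On conventions, what follows is electronic energy at B3LYP-D3(BJ)/def2-SVP in the gas phase wherever nothing else is named, with each barrier counted from the minimum at the reactant end of the path, and bond orders are Wiberg bond orders in the IAO basis.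

Where do H6 and the two carbonyl carbons stand at the start of the stretch? 1% into the stretch of the path in which the bonds change, the electronic energy at B3LYP-D3(BJ)/def2-SVP in the gas phase stands at 14.7 kcal/mol above the minimum at the reactant end of the path; C7-H6 is 2.17 Å long (bond order 0.01), C6-H6 is 1.10 Å long (0.93), C3-C7 is 1.69 Å long (0.79).

The next place to look is the top of the profile, again at the position of H6 between C6 and C7 and at the separation of C3 and C7. 63% into that stretch the energy stands at 64.8 kcal/mol; C7-H6 is 1.36 Å long (bond order 0.47), C6-H6 is 1.45 Å long (0.40), C3-C7 is 2.17 Å long (0.28).

This point is the saddle point, and the climb to it comes out as a barrier of 64.8 kcal/mol in electronic energy above the minimum at the reactant end of the path at B3LYP-D3(BJ)/def2-SVP in the gas phase. A single-point energy on the same geometry yields a barrier of 69.7 kcal/mol in electronic energy above the minimum at the reactant end of the path at ωB97M-V/def2-TZVP//B3LYP-D3(BJ)/def2-SVP in the gas phase.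

On the height, the blind forecast of 45.0 kcal/mol for the barrier in electronic energy above the minimum at the reactant end of the path at B3LYP-D3(BJ)/def2-SVP in the gas phase came out 19.8 kcal/mol too low. The blind forecast that the path would run in one stage holds: the path runs in one stage. Regarding the location of the saddle point, the forecast that the transition state would be central does not hold: judged by how far the bond changes have come, the transition state is late. As to the sequence of the two bonds to H6, the forecast that C6-H6 would change before C7-H6 along the path has the numbers leaning in its favour: the bond orders at the saddle point put C6-H6 slightly ahead, though the lead is not large enough on every measure for a firm call.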